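In `C[C:6](N)([OH:9])/[CH:3]=[CH:1]\N>>C[C:6]1(N)[CH:1](N)[CH:3]1[OH:9]`, the reacting carbon C6 carries a methyl group, an amino group and the hydroxyl oxygen O9, and it stands next to the alkene carbon C3, whose partner C1 carries a second amino group. A carbon-carbon bond forms, a carbon-oxygen bond forms, a carbon-oxygen bond breaks and a carbon-carbon double bond becomes a single bond: this step and the other members of its class, steps that start from one molecule, taken from a public data set and computed anew, share this pattern of bonds. In the steps of one class the same bonds change and the same ones share an atom; the members have at most 10 non-hydrogen atoms. The reactant `C[C:6](N)([OH:9])/[CH:3]=[CH:1]\N` is an open chain of four carbons, with the methyl carbon at one end and C1 at the other, and its one double bond is C3-C1. C6 bears no hydrogen, C3 bears one hydrogen and no other group, and C1 bears one hydrogen beside its amino group. O9 has C6 as its one heavy neighbour and carries a hydrogen of its own. At the saddle point C6, C1, C3 and O9 form a ring of four atoms. C6-O9 breaks, and C3-O9 forms. C3-C1 drops to a single bond. C6-C1 forms between the two carbons that bear amino groups, and this new bond closes a ring of three carbons. In the product `C[C:6]1(N)[CH:1](N)[CH:3]1[OH:9]`, C6 bears the methyl and amino groups, C1 an amino group and a hydrogen, and C3 the hydroxyl group and a hydrogen. The two barriers are taken from the minimum at the reactant end of the path; one level serves throughout, B3LYP-D3(BJ)/def2-SVP in the gas phase, for geometries and harmonic frequencies too; in this class one molecule passes through the saddle point. To the electronic barrier is added the change in zero-point energy, the energy that a molecule's vibrations keep even at absolute zero. With zero-point energy the barrier of this step reads 60.5 kcal/mol, in electronic energy 63.7 kcal/mol: they differ by the correction, -3.2 kcal/mol. Four in five of 120 counted steps of the class show a correction from -3.4 kcal/mol to -1.7 kcal/mol, median -2.5 kcal/mol; this step's correction lies inside that range. An estimate for a further step of the class: its electronic barrier with 2.5 kcal/mol taken off, give or take 0.9 kcal/mol; at least four counted steps in five bear that out. For this step the median correction gives 61.2 kcal/mol, the computed barrier 60.5 kcal/mol: a gap of 0.7 kcal/mol, inside the margin.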